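How high is the barrier of the step `O=[C:5]1[CH2:9][CH:8]=[C:1](c2ccc(Cl)cc2)[CH2:3][O:4]1>>O=[C:5]=[O:4].Clc1ccc([C:1]([CH:8]=[CH2:9])=[CH2:3])cc1`, and how far does that number differ from level to level for this one saddle point?

Two bonds break, C9-C5 and C3-O4, and no new connection between atoms appears. The ring of `O=[C:5]1[CH2:9][CH:8]=[C:1](c2ccc(Cl)cc2)[CH2:3][O:4]1` has six members: C5, C9, C8, C1, C3 and O4. Once both breaks are complete, C5 leaves with O4 and its carbonyl oxygen as `O=[C:5]=[O:4]`, and O4-C5 rises to a double bond. The other four ring atoms stay joined as the chain of `[CH2:9]=[CH:8][C:1](=[CH2:3])c1ccc(Cl)cc1`. C9-C8 and C1-C3 each rise to a double bond, while C8-C1 drops to a single bond. C3 and C9 end up as the two methylene ends of the diene, and C1 still carries the chlorophenyl group. As drawn, from left to right, this step is a retro-hetero-Diels-Alder loss of carbon dioxide from a 3,6-dihydro-2-pyranone to a diene.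

The saddle point and the minima on both sides were optimised at B3LYP-D3(BJ)/def2-SVP, and every other level is a single point on those geometries. How high does the saddle point stand above the reactant? What do the other two levels give for it? Unless something else is named, an energy here is an electronic energy at B3LYP-D3(BJ)/def2-SVP in the gas phase, and a barrier is counted from the reactant at its lowest located minimum.

The step from `O=C1CC=C(c2ccc(Cl)cc2)CO1` faces a barrier in electronic energy above the reactant at its lowest located minimum at B3LYP-D3(BJ)/def2-SVP in the gas phase that comes to 41.4 kcal/mol. The single point with another basis set gives a barrier in electronic energy above the reactant at its lowest located minimum at B3LYP-D3(BJ)/6-31G(d)//B3LYP-D3(BJ)/def2-SVP in the gas phase that comes to 40.1 kcal/mol. The single point with another functional, on the basis set of the geometry, gives a barrier in electronic energy above the reactant at its lowest located minimum at PBE0-D3(BJ)/def2-SVP//B3LYP-D3(BJ)/def2-SVP in the gas phase that comes to 46.7 kcal/mol.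

Now the two sides of the step, with `O=C=O` and `C=CC(=C)c1ccc(Cl)cc1` set against `O=C1CC=C(c2ccc(Cl)cc2)CO1`. The calculation finds a reaction energy of 3.2 kcal/mol in electronic energy between the separate, relaxed molecules of the two sides at B3LYP-D3(BJ)/def2-SVP in the gas phase. The single point with another basis set gives a reaction energy of 3.8 kcal/mol in electronic energy between the separate, relaxed molecules of the two sides at B3LYP-D3(BJ)/6-31G(d)//B3LYP-D3(BJ)/def2-SVP in the gas phase. With another functional, the result is a reaction energy of 10.3 kcal/mol in electronic energy between the separate, relaxed molecules of the two sides at PBE0-D3(BJ)/def2-SVP//B3LYP-D3(BJ)/def2-SVP in the gas phase.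

How far does each single point stand from the barrier at the level of the geometry? For the other basis set, set against B3LYP-D3(BJ)/def2-SVP, B3LYP-D3(BJ)/6-31G(d)//B3LYP-D3(BJ)/def2-SVP lowers the barrier, counted from the reactant at its lowest located minimum, by 1.2 kcal/mol, both in electronic energy in the gas phase. For the other functional, set against B3LYP-D3(BJ)/def2-SVP, PBE0-D3(BJ)/def2-SVP//B3LYP-D3(BJ)/def2-SVP raises the barrier, counted from the reactant at its lowest located minimum, by 5.3 kcal/mol, both in electronic energy in the gas phase.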